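`C[C:4](=[CH2:2])/[CH:1]=[CH:8]/Cl.COC(=O)[CH:6]=[CH2:7]`

Look at the ring of six reacting atoms before anything else: C2, C4, C1 and C8 come from `C[C:4](=[CH2:2])/[CH:1]=[CH:8]/Cl`, and C6 and C7 come from `COC(=O)[CH:6]=[CH2:7]`. Two new bonds close that ring: C2-C6 forms and C8-C7 forms. Within the chain of four carbons, C2-C4 drops to a single bond, C1-C8 drops to a single bond, and C4-C1 rises to a double bond. In the other partner, C6-C7 drops to a single bond. The outcome is the cyclohexene `COC(=O)[C@@H]1CC(C)=C[C@@H](Cl)C1`, and the saddle point has the exo shape, with the ester carbonyl group s-cis to the C6-C7 double bond.

How high is the barrier? You cannot answer until you say which kind of energy you mean and where you start counting. Here is the convention: barriers are counted from the separated molecules; unless something else is named they are given in electronic energy, in the gas phase, at ωB97M-V/def2-TZVP//B3LYP-D3(BJ)/def2-SVP. On that footing the calculation finds a barrier in electronic energy above the separated molecules at ωB97M-V/def2-TZVP//B3LYP-D3(BJ)/def2-SVP in the gas phase that comes to 18.3 kcal/mol.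

Now walk with me from one kind of energy to the next. What does the zero-point energy do? The saddle point then stands at a barrier in electronic energy with zero-point energy above the separated molecules at ωB97M-V/def2-TZVP//B3LYP-D3(BJ)/def2-SVP in the gas phase that comes to 19.6 kcal/mol. And the enthalpy? You obtain a barrier in enthalpy above the separated molecules at ωB97M-V/def2-TZVP//B3LYP-D3(BJ)/def2-SVP in the gas phase that comes to 19.1 kcal/mol. The free energy is the next stop, and there the computed value is a barrier in free energy (harmonic, 1 atm) above the separated molecules at ωB97M-V/def2-TZVP//B3LYP-D3(BJ)/def2-SVP in the gas phase that comes to 32.1 kcal/mol. What if the low modes are handled after Grimme? In that treatment you read a barrier in free energy (low modes after Grimme, 1 atm) above the separated molecules at ωB97M-V/def2-TZVP//B3LYP-D3(BJ)/def2-SVP in the gas phase that comes to 33.3 kcal/mol.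

One choice is still open, the standard state. The standard state of a free energy for dissolved species is a fixed reference concentration of one mole per litre for each species, in place of a fixed reference pressure for a gas. With that reference the same saddle point has a barrier in free energy (low modes after Grimme, 1 M) above the separated molecules at ωB97M-V/def2-TZVP//B3LYP-D3(BJ)/def2-SVP in the gas phase that comes to 31.4 kcal/mol.

Now to the starting point of the count. Where do you set the zero? There is a second place to start from, and you are free to choose it. Doing so, you find a barrier in electronic energy above the complex of the two partners at ωB97M-V/def2-TZVP//B3LYP-D3(BJ)/def2-SVP in the gas phase that comes to 21.5 kcal/mol. In free energy from the same zero, the result is a barrier in free energy (low modes after Grimme, 1 atm) above the complex of the two partners at ωB97M-V/def2-TZVP//B3LYP-D3(BJ)/def2-SVP in the gas phase that comes to 23.8 kcal/mol. How far apart do the two zeros lie at the level of the geometry? There, counted from the complex of the two partners the barrier in electronic energy at B3LYP-D3(BJ)/def2-SVP in the gas phase is 4.9 kcal/mol higher than counted from the separated molecules. One caution: in a basis of this size each partner borrows the other's basis functions once the two are close, which lowers the complex and the transition state by a few kcal/mol against the separated molecules (basis-set superposition).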